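The first reaction is drawn as `C=[CH:7]C.O=[C:11](O)[N:6](O)O>>C=[C:7](C)[N:6](O)O.O=[CH:11]O`, and the second reaction as `CC(C)[C:10](=O)[NH:12][CH3:5]>>CC(C)[C:10](=O)[NH2+:12][CH2-:5]`. The first reaction takes two molecules. One is propene, `C=[CH:7]C`, a three-carbon alkene. Its middle carbon, C7, carries the methylene end through a double bond, a methyl group through a single bond, and the hydrogen H7. The partner, `O=[C:11](O)[N:6](O)O`, is a carbamic acid with two hydroxyl groups on its nitrogen. Its carbon C11 bears a carbonyl oxygen, a hydroxyl group and the nitrogen N6, and N6 carries two hydroxyl groups of its own. Four bonds change, all among the atoms C7, H7, C11 and N6. C7-H7 breaks and N6-C11 breaks. H7-C11 forms and C7-N6 forms. The two partners trade groups: the hydrogen H7 goes over to C11, and the nitrogen N6 with its two hydroxyl groups goes over to C7. At the transition state the reacting atoms form a ring of four atoms, and C7, H7, C11 and N6 are its corners. The double bond of propene takes no part in the exchange, and it stands unchanged on the right of the drawing. The methyl group stays on C7, and C11 keeps its carbonyl oxygen and its hydroxyl group. At the end there is an alkene that was absent at the start, `C=[C:7](C)[N:6](O)O`, with the nitrogen and its two hydroxyl groups on C7. Beside it stands formic acid, `O=[CH:11]O`, in which C11 bears the former H7. Two molecules stand on the right of the drawing, the same count as on the left. The first reaction's barriers are counted from the separated molecules, the second's from the minimum at the reactant end of the path; all stand at ωB97M-V/def2-TZVP on geometries from B3LYP-D3(BJ)/def2-SVP in the gas phase. Zero-point and thermal terms come from a frequency calculation at B3LYP-D3(BJ)/def2-SVP, at 298.15 K. The path runs from propene and the acid, through the ring of four atoms, to the new alkene and formic acid. From electronic energy to free energy, the first reaction's barrier in kcal/mol reads 82.5 (electronic energy), 79.9 (zero-point energy added), 79.4 (enthalpy), 92.2 (free energy, harmonic, 1 atm), 90.4 (free energy, low modes after Grimme, 1 M).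

The second reaction starts from one molecule, `CC(C)[C:10](=O)[NH:12][CH3:5]`, a secondary amide. Its carbonyl carbon C10 bears the carbonyl oxygen, an isopropyl group and the nitrogen N12. N12 carries one hydrogen and the methyl carbon C5, and C5 carries three hydrogens, among them H5. Here H5 moves from carbon to the neighbouring nitrogen: C5-H5 breaks and N12-H5 forms. One bond forms and one breaks, and both bonds share the hydrogen H5. C5 and N12 stay bonded to each other, and the isopropyl group and the carbonyl oxygen stay on C10. The right of the drawing holds one molecule again, `CC(C)[C:10](=O)[NH2+:12][CH2-:5]`. N12 now carries two hydrogens and a formal positive charge, and C5 carries two hydrogens and a formal negative charge. What was a neutral amide with no formal charges has become a molecule with two opposite formal charges on neighbouring atoms, and its overall charge is still zero. The atoms that went in stay in one molecule from start to end. The second reaction's barrier in kcal/mol: electronic energy 96.5; with zero-point energy 91.9; enthalpy 92.2; free energy (harmonic, 1 atm) 92.0; free energy (low modes after Grimme, 1 M) 91.8.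

The left side of each drawing gives the count of species that enter the saddle point: propene and the acid in the one case, the amide alone in the other. At 298.15 K a move of the standard state from 1 atm to 1 M takes 1.9 kcal/mol (RT ln 24.46) off a free-energy barrier where two molecules become one saddle point, as in the first reaction; where one species goes in, as in the second reaction, it changes nothing. What is left of the last step once the standard state is set aside, about +0.1 in the first reaction and about -0.1 kcal/mol in the second, is the low modes' treatment after Grimme.

Set beside each other, two molecules go into the first reaction, one into the second reaction; in both a hydrogen is among the atoms whose bonds form or break. The drawings differ in much else. Propene holds carbon and hydrogen alone, its partner adds nitrogen and oxygen, and the amide carries both of these heteroatoms in one molecule. The first reaction moves a nitrogen and a hydrogen between two carbons, and the second reaction moves one hydrogen between two neighbouring atoms. In the first reaction two bonds break and two form; in the second reaction one breaks and one forms. The hydrogen leaves a carbon in each drawing, and it arrives at a carbon in the first reaction and at a nitrogen in the second reaction. The acid and the amide each have a carbonyl carbon bonded to a nitrogen; that link breaks in the acid and stands as a single bond on both sides of the amide's drawing. The right of the first drawing holds neutral molecules, and the right of the second holds formal charges.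

For the exchange across four atoms and the hydrogen move within the amide, the second reaction's barrier is the higher in both: by 14.0 kcal/mol in electronic energy and by 1.4 kcal/mol in free energy (low modes after Grimme, 1 M), a gap narrower by 12.6 kcal/mol. The first reaction brings two molecules into one ring of four atoms, and the second reaction moves one hydrogen within one molecule. Step by step, the first reaction's barrier less the second's changes by +2.0 with zero-point energy, by -0.8 on the way to enthalpy, by +13.0 on the way to free energy and by -1.6 kcal/mol in the last step: together +12.6 kcal/mol, from -14.0 kcal/mol in electronic energy to -1.4 kcal/mol in free energy (low modes after Grimme, 1 M); a plus raises the first reaction's barrier against the second's. No other step moves the gap as far as the step to free energy does; what the step to free energy gives, the last step takes back in part. Between propene with its partner and the lone amide, from enthalpy to free energy (harmonic, 1 atm) the first reaction's barrier shifts by +12.8 and the second reaction's by -0.2 kcal/mol; 13.0 kcal/mol lies between the two steps, and the higher one is the first reaction's. Two molecules, propene and the acid, go in, and one structure stands at the saddle point; the first reaction's step from enthalpy to free energy (harmonic, 1 atm), +12.8 kcal/mol, by its parts: +10.8 from translation, +5.8 from rotation, -3.8 kcal/mol from vibrations. One molecule, the amide, goes in, and it is still one structure at its saddle point; the second reaction: translation 0.0, rotation 0.0, vibrations -0.2 kcal/mol: together the step of -0.2 kcal/mol from enthalpy to free energy (harmonic, 1 atm). Across the two drawings, of the two steps from enthalpy to free energy, the motion of whole molecules (translation and rotation) gives +16.6 in the first reaction and 0.0 kcal/mol in the second reaction: in the first reaction the vibrations give back a part of what the lost motion costs. Propene with the acid against the lone amide makes the pair here: the step from enthalpy to free energy is the higher for the reaction from two molecules, as in 100 of 100 pairs of this kind. Two molecules that move and turn freely become one structure at the saddle point; motions of whole molecules become vibrations, entropy is lost, and at 298.15 K that loss raises the free-energy barrier. In each drawing a hydrogen leaves a carbon for a new partner, and adding zero-point energy moves the second reaction's barrier by -4.6 and the first reaction's by -2.6 kcal/mol: the second reaction's step is the lower by 2.0 kcal/mol.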